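What barrier and what transition state belong to the step `[CH2:7]=[N+:5]=[N-:9].C[C:4]#[C:8]c1ccc(C#N)cc1>>C[C:4]1=[C:8](c2ccc(C#N)cc2)[N:9]=[N:5][CH2:7]1`? The forecaster could see only the structures, the bonds that change, the level, the medium and what was asked; it could see no number of the calculation. The step drawn here, read from left to right, is a 1,3-dipolar cycloaddition of a diazo compound to an alkyne. Partner A is `[CH2:7]=[N+:5]=[N-:9]`, which bears N5, C7 and N9, and partner B is `C[C:4]#[C:8]c1ccc(C#N)cc1`, which bears C4 and C8.

The drawing of partner A shows a chain of three atoms, with C7 as the carbon end, N5 in the middle and N9 as the nitrogen end. Partner B carries a triple bond between C4 and C8; a methyl group stands on C4, and a benzene ring with a cyano group para to the link stands on C8. C7-C4 and N9-C8 are the two bonds that form, and C4, C8, N9, N5 and C7 close a five-membered ring in the product. In that ring C4-C8 is drawn double and C7-N5 is drawn single.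

The forecaster reasoned that partner A would be a nucleophilic dipole with the largest filled-orbital coefficient on C7. The forecaster argued that the cyano-bearing ring would lower the empty orbital of partner B and would put the larger coefficient of that orbital on C4. The methyl group on C4 should oppose this slightly, but the forecaster expected the ring to outweigh it. The forecaster expected donation from partner A into partner B to set the pace, and it expected a barrier below that of an unactivated alkyne. The forecaster thought that C7 would reach C4 ahead of N9 reaching C8, and it expected C7-C4 to be the shorter of the two forming bonds at the transition state. The forecaster concluded that both forming bonds would still stand far from their final lengths; it reasoned that the transition state would be early.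

The transition state has a single imaginary frequency of 445i cm-1, and the path runs in one stage. For the carbon-carbon contact the optimised structure has a C7-C4 distance of 2.15 Å at the transition state; the forecast of 2.15 Å for C7-C4 turned out exactly right, which counts as a hit. Next comes an N9-C8 distance of 2.51 Å. The forecast of 2.45 Å for N9-C8 turned out 0.06 Å too short, which counts as a hit. The two new bonds finish with a C7-C4 distance of 1.49 Å at the product end of the path and an N9-C8 distance of 1.44 Å.

The charges are IAO charges and the bond orders are of Wiberg's kind, in the IAO basis, at B3LYP-D3(BJ)/def2-SVP. The two forming bonds reach C7-C4 with a bond order of 0.35 at the transition state and N9-C8 with a bond order of 0.18. The bonds already present in the partners show C4-C8 with a bond order of 2.43, C7-N5 with a bond order of 1.30 and N5-N9 with a bond order of 2.34. C7-C4 stands at 34% of its change in bond order, and N9-C8 stands at 17% of its change in bond order. On average the two forming bonds stand at 25% of their change in bond order. The blind forecast that the transition state would be early holds: the transition state is early. Along the path N9-C8 lags behind C7-C4. C7-C4 makes up 77% of the stretching of the two forming bonds in the imaginary mode. The structure has a synchronicity of 0.67 at the transition state.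

Across the two partners, partner A has given up 0.15 e of charge at the transition state, and partner B has taken up 0.15 e of charge at the transition state. C7 carries -0.41 e on C7 at the reactant end of the path and then -0.28 e on C7 at the transition state. As for the frontier orbitals, the gap from the HOMO of partner B to the LUMO of partner A at B3LYP-D3(BJ)/def2-SVP, 5.3 eV, is larger than the gap from the HOMO of partner A to the LUMO of partner B at B3LYP-D3(BJ)/def2-SVP, 4.2 eV.

Two energies remain, and what follows is electronic energy at B3LYP-D3(BJ)/def2-TZVP on geometries from B3LYP-D3(BJ)/def2-SVP in the gas phase, with each barrier counted from the complex of the two partners, wherever nothing else is named. The step as a whole comes to a -43.4 kcal/mol reaction energy between the minima at the two ends of the path, in electronic energy at B3LYP-D3(BJ)/def2-TZVP//B3LYP-D3(BJ)/def2-SVP in the gas phase. The calculation gives a barrier that comes to 19.9 kcal/mol above the complex of the two partners, in electronic energy at B3LYP-D3(BJ)/def2-TZVP//B3LYP-D3(BJ)/def2-SVP in the gas phase. The blind forecast of 18.0 kcal/mol for the barrier in electronic energy above the complex of the two partners at B3LYP-D3(BJ)/def2-TZVP//B3LYP-D3(BJ)/def2-SVP in the gas phase turned out 1.9 kcal/mol too low, which counts as a hit. On the same geometries the more reliable ωB97M-V/def2-TZVP gives this step a reaction energy of -51.3 kcal/mol.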